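Which bonds have to be made, and which are lost, in `C[C:1](=[O:9])[CH:4]=[C:3]=[O:10].C/[CH:8]=[N:5]/C>>C[C:1]1=[CH:4][C:3](=[O:10])[N:5](C)[C@H:8](C)[O:9]1`?

Two bonds have to be made: O9-C8, from the ketone oxygen of one molecule to the imine carbon of the other, and C3-N5, from the ketene carbon to the imine nitrogen.

As drawn, from left to right, this step is a [4+2] cycloaddition of an alpha-oxoketene with an imine to a 2,3-dihydro-1,3-oxazin-4-one.

On the left stand two separate molecules. The alpha-oxoketene `C[C:1](=[O:9])[CH:4]=[C:3]=[O:10]` has its ketene end at C3, which is double-bonded to C4 and to O10. C4 carries one hydrogen and is joined to the ketone carbon C1, which bears O9 and a methyl group. The imine `C/[CH:8]=[N:5]/C` has its double bond between C8 and N5. C8 bears a methyl group and a hydrogen, and N5 bears a methyl group.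

On the right stands one molecule, `C[C:1]1=[CH:4][C:3](=[O:10])[N:5](C)[C@H:8](C)[O:9]1`, with a six-membered ring of O9, C1, C4, C3, N5 and C8. Three bonds lose their double bond as drawn: C8-N5 drops to a single bond, O9-C1 drops to a single bond, and C4-C3 drops to a single bond. C1-C4 rises to a double bond, and it is the one carbon-carbon double bond of the ring. C3, now bound to N5, is the carbon of an amide group. C8 lies between O9 and N5 and carries four different groups, and the product is drawn with one configuration at this new stereocentre.

Both reaction energies are taken between the separate, relaxed molecules of the two sides, the reactant side's energy being taken off the product side's; throughout this class two molecules become one; a single level serves throughout, B3LYP-D3(BJ)/def2-SVP in the gas phase, for geometries and harmonic frequencies too; 298.15 K, every species an ideal gas at 1 atm.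

This step's reaction energy is -42.0 kcal/mol in electronic energy and -21.9 kcal/mol in free energy: a correction of +20.1 kcal/mol.

Two molecules end as one, so free motion has turned into vibration: the entropy term alone comes to +15.8 kcal/mol; zero-point energy and thermal enthalpy make up the other +4.3 kcal/mol of the correction.

Class aside, over 22,021 computed steps in which two molecules become one, none larger than 28 non-hydrogen atoms, the median of the corrections is +18.1 kcal/mol and four in five fall between +16.1 kcal/mol and +19.7 kcal/mol; without a class to go by, the estimate is the electronic reaction energy plus 18.1 kcal/mol, give or take 2.0 kcal/mol. The margin is too narrow for some kinds of joining, though, whose correction is only about 15 kcal/mol.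

Within the class, over 40 counted steps, the correction has its median at +20.2 kcal/mol; +19.5 kcal/mol to +21.1 kcal/mol holds four of five; this step lies inside that range.

The class's rule gives a further step's reaction energy in free energy as its electronic reaction energy plus 20.2 kcal/mol, give or take 0.9 kcal/mol, as far as that range reaches from the median; both margins are on the correction between the two kinds of energy, neither on the level's own error.

For this step the coarser estimate is -23.9 kcal/mol, the computed value -21.9 kcal/mol: 2.0 kcal/mol away, inside the coarser rule's margin of 2.0 kcal/mol.

With the class's median instead, -42.0 kcal/mol plus 20.2 kcal/mol makes -21.8 kcal/mol, 0.1 kcal/mol away from the computed -21.9 kcal/mol, inside the class's margin of 0.9 kcal/mol; on this step the class's rule is the closer of the two.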